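`COc1ccccc1[C:7](=O)[O:3]/[CH:4]=[N:6]/C`

What happens to this shift of C7 from O3 to N6 when the hydrogen on C7 is replaced by a 2-methoxyphenyl ring?

Start from the drawings. The 2-methoxyphenyl member is `COc1ccccc1[C:7](=O)[O:3]/[CH:4]=[N:6]/C>>COc1ccccc1[C:7](=O)[N:6](C)[CH:4]=[O:3]`, and the hydrogen member is `C/[N:6]=[CH:4]/[O:3][CH:7]=O>>C[N:6]([CH:4]=[O:3])[CH:7]=O`. In each reactant, O3 links C7 to C4, C4 carries a double bond to N6, and N6 bears a methyl group. C7 also has its own carbonyl oxygen. The one group that differs sits on C7: a hydrogen in one member, and in the other a ring whose methoxy group stands on the carbon next to the ring carbon bound to C7. C7 is itself a reacting atom: N6-C7 forms and O3-C7 breaks. C4-O3 rises to a double bond and C4-N6 drops to a single bond.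

The forecaster reasoned that the barrier would depend on how willingly C7 would accept N6. It expected the carbon bearing only hydrogen to be exposed and strongly electrophilic. The forecaster argued that the ring would conjugate with the carbonyl in the reactant and would lose part of that conjugation once C7 turned pyramidal. The forecaster judged that the methoxy group would obstruct the approach of N6 and would dampen the electrophilicity of C7. It concluded that the hydrogen member would have the lower barrier, and it put a figure on the gap.

Barriers are counted from the reactant at its lowest located minimum; unless something else is named they are given in electronic energy, in the gas phase, at ωB97M-V/def2-TZVP//B3LYP-D3(BJ)/def2-SVP. On the order of the two members, the blind forecast that the hydrogen member would have the lower barrier holds: the barrier in electronic energy above the reactant at its lowest located minimum at ωB97M-V/def2-TZVP//B3LYP-D3(BJ)/def2-SVP in the gas phase for the 2-methoxyphenyl member, 25.4 kcal/mol, is higher than that for the hydrogen member, 23.8 kcal/mol. The blind forecast of 3.0 kcal/mol for the gap by which the hydrogen member would lie below the other, both barriers taken in electronic energy above the reactant at its lowest located minimum at ωB97M-V/def2-TZVP//B3LYP-D3(BJ)/def2-SVP in the gas phase, came out 1.4 kcal/mol too large, which counts as a hit. Set directly side by side, the barrier in electronic energy above the reactant at its lowest located minimum at ωB97M-V/def2-TZVP//B3LYP-D3(BJ)/def2-SVP in the gas phase of the 2-methoxyphenyl member lies 1.6 kcal/mol above that of the hydrogen member.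

Now the transition state of each member. The bonds to ask about are those at C7, N6-C7 and O3-C7. By bond order is meant the Wiberg bond order in the IAO basis, at B3LYP-D3(BJ)/def2-SVP. For these two bonds, the two members are about the same in the mean share of their change in bond order that the two forming and breaking bonds have made, the share of its change in bond order that N6-C7 has made and the share of its change in bond order that O3-C7 has made, all at the transition state. Next comes how evenly the bonds change, where the synchronicity at the transition state of the 2-methoxyphenyl member, 0.83, is smaller than that at the transition state of the hydrogen member, 0.89. Along the path, the transition state is central in both members. Where the step ends, the reaction energy in electronic energy between the separate, relaxed molecules of the two sides at ωB97M-V/def2-TZVP//B3LYP-D3(BJ)/def2-SVP in the gas phase for the hydrogen member, -20.7 kcal/mol, is lower than that for the 2-methoxyphenyl member, -18.8 kcal/mol. Last comes a second pair of barriers, where the barrier in electronic energy above the reactant at its lowest located minimum at B3LYP-D3(BJ)/def2-SVP in the gas phase for the hydrogen member, 22.8 kcal/mol, is lower than that for the 2-methoxyphenyl member, 24.1 kcal/mol.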